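`CC(=O)[CH:8]=[N+:6]=[N-:7].C/[CH:1]=[N:9]/C`

Notes to self, straight from the drawing: C8 of the diazo compound carries an acetyl group and one hydrogen, and it is doubly bonded to N6, which is bonded in turn to the end nitrogen N7. In the imine, C1 carries a methyl group and one hydrogen, and N9 carries a methyl group.

Reaction as drawn: `CC(=O)[CH:8]=[N+:6]=[N-:7].C/[CH:1]=[N:9]/C>>CC(=O)[C@@H:8]1[N:6]=[N:7][N:9](C)[C@H:1]1C`.

As drawn, from left to right, this step is a 1,3-dipolar cycloaddition of a diazo compound to an imine.

The left side is two open-chain molecules, and in the diazo compound N6 bears a formal plus charge and N7 a formal minus charge. The right side is one neutral molecule, a five-membered ring with three nitrogens in a row: N6, N7 and N9. Two new bonds make that ring. C8-C1 forms between the two carbons, and N7-N9 forms between the end nitrogen of the diazo unit and the imine nitrogen. C8-N6 drops to a single bond, and C1-N9 drops to a single bond. Both formal charges are gone on the product side. N9 ends up with three single bonds, to N7, C1 and its methyl group. C8 and C1 are adjacent ring carbons in the product, each drawn with a defined configuration.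

Both levels are run on one set of geometries, from B3LYP-D3(BJ)/def2-SVP; electronic energies in the gas phase are used throughout; each reaction energy is taken between the separate, relaxed molecules of the two sides. This step's reaction energy is -19.3 kcal/mol at M06-2X/def2-TZVP and -23.2 kcal/mol at ωB97M-V/def2-TZVP; the shift is -3.9 kcal/mol. Over 68 counted steps of this class, the same change of level shifts the reaction energy by -3.7 kcal/mol in the median, by -4.2 kcal/mol to -2.9 kcal/mol in eight of ten; this step is among those counted and lies inside that span. With a further step of this class in hand, the estimate of the reaction energy at ωB97M-V/def2-TZVP is the value at M06-2X/def2-TZVP less 3.7 kcal/mol, usually to within 0.8 kcal/mol, as far as that span reaches from the median; what the margin covers is the shift's spread among the counted steps, not the error of either level. Applied to this step, the rule turns -19.3 kcal/mol into -23.0 kcal/mol (less 3.7 kcal/mol); at ωB97M-V/def2-TZVP the calculation gives -23.2 kcal/mol, a gap of 0.2 kcal/mol, inside the margin.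

How often such an estimate holds was counted on some computed cases of the class; for further cases it may hold less often.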